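`CC[C:9]#[N+:4][N-:5]C.C/[CH:3]=[CH:7]\C=O`

Two new bonds have to be made here, C9-C3 and N5-C7, and the drawing shows no bond that breaks: `CC[C:9]#[N+:4][N-:5]C.C/[CH:3]=[CH:7]\C=O>>CC[C:9]1=[N:4][N:5](C)[C@@H:7](C=O)[C@H:3]1C`.

In `CC[C:9]#[N+:4][N-:5]C` a chain of three atoms runs C9, N4, N5. C9 carries an ethyl group and is joined by a triple bond to N4, which bears the formal positive charge; N5 carries a methyl group and bears the formal negative charge. In `C/[CH:3]=[CH:7]\C=O` C3 and C7 are joined by a double bond, C3 carries a methyl group and C7 carries the carbonyl group. Each new bond joins one end of the three-atom chain to one carbon of that double bond: C9 to C3 and N5 to C7. C3-C7 drops to a single bond, and C9-N4, drawn triple on the left, is drawn double on the right. The drawn product `CC[C:9]1=[N:4][N:5](C)[C@@H:7](C=O)[C@H:3]1C` holds a ring of five atoms, C9, N4, N5, C7 and C3, and carries no formal charge.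

The step drawn here, read from left to right, is a 1,3-dipolar cycloaddition of a nitrile imine to an alkene.

This reading of the structures leaves the energies open, and the state of the bonds along the way. To follow the path in numbers, unless the sentence names something else, read every energy as electronic energy at B3LYP-D3(BJ)/def2-SVP in the gas phase and every barrier as measured from the complex of the two partners. For the bonds in question, the bond orders are of Wiberg's kind, in the IAO basis.

What separates C9 from C3, and N5 from C7, on the reactant side of the path? Once 1% of the stretch of the path in which the bonds change lies behind, the electronic energy at B3LYP-D3(BJ)/def2-SVP in the gas phase has come to 2.3 kcal/mol above the complex of the two partners; C9-C3 measures 2.65 Å (bond order 0.08), N5-C7 measures 2.81 Å (0.04).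

Where does the transition state lie? The transition state comes at 31% of the stretch of the path in which the bonds change. There the reacting atoms form a ring of five atoms, and the carbonyl group on C7 is s-trans: its oxygen lies on the side of its bond to C7 away from the double bond C3-C7. C9, C3, N5 and C7 are the atoms to look at. Once 31% of the stretch of the path in which the bonds change lies behind, the electronic energy at B3LYP-D3(BJ)/def2-SVP in the gas phase has come to 5.1 kcal/mol above the complex of the two partners; C9-C3 measures 2.26 Å (bond order 0.29), N5-C7 measures 2.53 Å (0.15).

How high is the barrier? The calculation gives a barrier of 5.1 kcal/mol above the complex of the two partners, in electronic energy at B3LYP-D3(BJ)/def2-SVP in the gas phase. Beside it stands a barrier of 7.4 kcal/mol above the complex of the two partners, in electronic energy at ωB97M-V/def2-TZVP//B3LYP-D3(BJ)/def2-SVP in the gas phase.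

Is this transition state early or late? Early or late is judged here by the bond orders: on average the two forming bonds have come 22% of their way at the transition state (early under 40%, late over 60%), which makes it early; the place on the way, in per cent of the stretch, is a second measure. The path has a single stage.

How far above the product end does the saddle point stand? The path goes on beyond the point at 31% of the stretch of the path in which the bonds change: the energy there is still 58.2 kcal/mol above the minimum at the product end of the path. The whole step carries a -53.1 kcal/mol reaction energy between the minima at the two ends of the path, in electronic energy at B3LYP-D3(BJ)/def2-SVP in the gas phase. This step's reaction energy is better taken from ωB97M-V/def2-TZVP, which on the same geometries gives -62.5 kcal/mol.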